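The tetrazine `C[c:7]1[n:6][n:2][cH:10][n:5][n:1]1` carries a methyl group on C7 and a hydrogen on C10. In the cyanomethyl member its partner is `C=CCC#N`, and the reaction is drawn as `C[c:7]1[n:6][n:2][cH:10][n:5][n:1]1.N#CC[CH:11]=[CH2:9]>>C[C@:7]12[N:6]=[N:2][C@H:10]([N:5]=[N:1]1)[CH2:9][C@@H:11]2CC#N`. In the hydrogen member the partner is `C=C`, and the reaction is drawn as `C[c:7]1[n:6][n:2][cH:10][n:5][n:1]1.[CH2:11]=[CH2:9]>>C[C@@:7]12[N:6]=[N:2][C@@H:10]([N:5]=[N:1]1)[CH2:9][CH2:11]2`. The one change is the group on C11: a cyanomethyl group in one member, a hydrogen in the other. C7-C11 forms, and C10-C9 forms. The varied group therefore stands directly on a reacting atom, and that atom bonds to the ring carbon bearing the methyl group. In the product as drawn, C11-C9 drops to a single bond, and N1-N5 and N6-N2 each rise to a double bond.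

The forecaster reasoned that the tetrazine would be the electron-poor partner and that the alkene would supply the filled orbital. The barrier should answer mostly to the electron density on C9 and C11. An alkyl-type group on C11 should raise the filled orbital, but the cyano group should drain that density back out. The forecaster judged that the two effects would largely cancel. What should remain is a cost for bringing a substituted carbon against the methyl-bearing C7, plus a slight loss of nucleophilicity. The forecaster expected the hydrogen member to have the lower barrier, and it guessed a figure for the gap.

The level is ωB97M-V/def2-TZVP//B3LYP-D3(BJ)/def2-SVP in the gas phase and the energies are given in electronic energy, unless something else is named; a barrier is counted from the separated molecules. On the order of the two members, the blind forecast that the hydrogen member would have the lower barrier holds: the barrier in electronic energy above the separated molecules at ωB97M-V/def2-TZVP//B3LYP-D3(BJ)/def2-SVP in the gas phase for the hydrogen member, 12.3 kcal/mol, is lower than that for the cyanomethyl member, 15.6 kcal/mol. The blind forecast of 1.5 kcal/mol for the gap by which the hydrogen member would lie below the other, both barriers taken in electronic energy above the separated molecules at ωB97M-V/def2-TZVP//B3LYP-D3(BJ)/def2-SVP in the gas phase, came out 1.8 kcal/mol too small, which counts as a hit. Between the two members, the barrier in electronic energy above the separated molecules at ωB97M-V/def2-TZVP//B3LYP-D3(BJ)/def2-SVP in the gas phase of the cyanomethyl member lies 3.3 kcal/mol above that of the hydrogen member.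

Attention now moves to the two transition states. Bond orders are Wiberg bond orders in the IAO basis, at B3LYP-D3(BJ)/def2-SVP. The varied group stands on C11. The next bond to ask about is C7-C11. Here C7-C11 at the transition state of the cyanomethyl member, 2.23 Å, is longer than that bond at the transition state of the hydrogen member, 2.17 Å. For the other new bond, C10-C9 at the transition state of the cyanomethyl member, 2.08 Å, is shorter than that bond at the transition state of the hydrogen member, 2.13 Å. Within the hydrogen member, C7-C11 at the transition state of the hydrogen member, 2.17 Å, is longer than C10-C9, 2.13 Å, and at the transition state of the hydrogen member, C10-C9 and C7-C11 are about equally far along. Within the cyanomethyl member, C7-C11 at the transition state of the cyanomethyl member, 2.23 Å, is longer than C10-C9, 2.08 Å. Across the pair, the two members are about the same in the share of its change in bond order that C7-C11 has made and the share of its change in bond order that C10-C9 has made, all at the transition state. As for the place on the path, the transition state is early in both members. At the end of the step, the reaction energy in electronic energy between the separate, relaxed molecules of the two sides at ωB97M-V/def2-TZVP//B3LYP-D3(BJ)/def2-SVP in the gas phase for the cyanomethyl member, -25.3 kcal/mol, is higher than that for the hydrogen member, -27.8 kcal/mol. For the barriers once more, the barrier in electronic energy above the separated molecules at B3LYP-D3(BJ)/def2-SVP in the gas phase for the hydrogen member, 8.6 kcal/mol, is lower than that for the cyanomethyl member, 11.4 kcal/mol.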